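Student: What does this ring give up, and what is left of it on the other side of the arrow?

Tutor: Start with the groups at the reacting atoms, in the reaction as drawn: `O=[S@:1]1[CH2:3][C:8](c2cccc(Cl)c2)=[CH:5][CH2:6][O:2]1>>O=[S:1]=[O:2].Clc1cccc([C:8](=[CH2:3])[CH:5]=[CH2:6])c1`. As drawn, from left to right, this step is a retro-hetero-Diels-Alder loss of sulfur dioxide from a sultine to a diene. On the left stands one molecule, a six-membered ring of S1, C3, C8, C5, C6 and O2. S1 is a stereocentre: it carries a doubly bonded oxygen outside the ring, and it is joined to the methylene carbon C3 and to the ring oxygen O2. O2 is also joined to another methylene carbon, C6. C8 carries a phenyl ring with a chlorine meta to the point of attachment, and C8 is doubly bonded to C5, which bears one hydrogen. On the right stand two molecules. One is sulfur dioxide, `O=[S:1]=[O:2]`, made up of S1, O2 and the oxygen that lay outside the ring. The other is the diene `[CH2:6]=[CH:5][C:8](=[CH2:3])c1cccc(Cl)c1`, with C3 and C6 as its methylene ends and the chlorophenyl group on C8. Two bonds break, C3-S1 and C6-O2. C3-C8 rises to a double bond, and C5-C6 rises to a double bond. O2-S1 rises to a double bond as well. C8-C5 drops to a single bond.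

Electronic energies in the gas phase are used throughout; a reaction energy is the difference between the separate, relaxed molecules of the two sides; only the level of the energy changes: the geometries are those of B3LYP-D3(BJ)/def2-SVP. This step's reaction energy reads 12.4 kcal/mol at M06-2X/def2-TZVP and 10.0 kcal/mol at ωB97M-V/def2-TZVP: the reaction energy shifts by -2.4 kcal/mol. Among the 326 steps counted for this class, shifts run from -2.5 kcal/mol to -1.1 kcal/mol in eight cases of ten, with a median of -2.0 kcal/mol; this step, one of those counted, lies inside that span. On a further step of the class, take 2.0 kcal/mol off its reaction energy at M06-2X/def2-TZVP to estimate the one at ωB97M-V/def2-TZVP, give or take 0.9 kcal/mol, that span's farthest reach from its median; it is the shift's spread that the margin measures: how near either level comes to the true value is another matter. Worked on this step, 12.4 kcal/mol less 2.0 kcal/mol makes 10.4 kcal/mol; the value computed at ωB97M-V/def2-TZVP is 10.0 kcal/mol; the difference, 0.4 kcal/mol, is inside the margin.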